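`CN(C)C(=O)[C:3]1=[C:9](Cl)[CH2:6][S:8](=O)(=O)[CH2:2]1`

Chlorine sits on C9 and a dimethylamide group on C3, the two carbons of the ring double bond in the reaction as drawn, `CN(C)C(=O)[C:3]1=[C:9](Cl)[CH2:6][S:8](=O)(=O)[CH2:2]1>>CN(C)C(=O)[C:3]([C:9](Cl)=[CH2:6])=[CH2:2].O=[S:8]=O`. As drawn, from left to right, this step is a cheletropic loss of sulfur dioxide from a 3-sulfolene to a diene.

The reactant, `CN(C)C(=O)[C:3]1=[C:9](Cl)[CH2:6][S:8](=O)(=O)[CH2:2]1`, is a five-membered ring of four carbons and one sulfur. Going round it from the double bond, the ring atoms run C3, C9, C6, S8, C2 and back to C3. C2 and C6 are methylene carbons, each bearing two hydrogens, and each is bonded to S8 on one side and to a carbon of the double bond on the other: C2 to C3, C6 to C9. S8 carries two oxygens, both drawn with double bonds, beside its two ring carbons. The carbonyl carbon of the dimethylamide group is attached directly to C3, and its nitrogen bears two methyl groups. The two sides of the ring differ: C2 stands next to the carbon with the dimethylamide group, C6 next to the carbon with chlorine.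

Two bonds break, C6-S8 and C2-S8, and S8 leaves with its two oxygens as sulfur dioxide, `O=S=O`. The carbon skeleton stays in one piece: C6-C9 rises to a double bond, C3-C2 rises to a double bond, and C9-C3 drops to a single bond. The new molecule, `[CH2:6]=[C:9](Cl)[C:3](=[CH2:2])C(=O)N(C)C`, is an open chain in which C6 and C2 are methylene ends, with chlorine on C9 and the dimethylamide group on C3.

Barriers from the reactant at its lowest located minimum, in electronic energy, in the gas phase, on geometries optimised at B3LYP-D3(BJ)/def2-SVP. 33.2 kcal/mol at M06-2X/def2-TZVP, 35.4 kcal/mol at ωB97M-V/def2-TZVP: this step's barrier moves by +2.2 kcal/mol between the two. Over 477 steps of the class, computed alike, that change has a median of +2.1 kcal/mol; its middle eight tenths run from +1.7 kcal/mol to +2.7 kcal/mol: this step lies inside that span. A next step of this class computed alike: its barrier at M06-2X/def2-TZVP plus the class's median, give or take 0.6 kcal/mol, is what to expect at ωB97M-V/def2-TZVP: it held in eight of ten or more of these steps. Held against this step: the sum, 35.3 kcal/mol, lies 0.1 kcal/mol from the barrier at ωB97M-V/def2-TZVP, 35.4 kcal/mol: inside the allowance.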